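What can the drawings alone be trusted for? Here is the reaction as drawn: `O1[C@@H](O[C@H]2/C([C@@H](C(C(=O)OC)=CO2)[CH2:1])=C/C)[C@H](O)[C@@H](O)[C@@H]([C@H]1CO)O.[CH:2](C#N)=[CH2:5]>>C/C=C1/[C@@H](OC=C([C@H]1[CH2:1][CH2:5][CH:2]C#N)C(=O)OC)O[C@@H]1O[C@H](CO)[C@@H](O)[C@H](O)[C@H]1O`. The substrate carries a six-membered ring with one oxygen in it. C1 is a methylene carbon drawn with an unpaired electron. It hangs on a ring carbon whose two ring neighbours bear the methyl ester group and the ethylidene group. In the acrylonitrile, C5 is the bare methylene end of the alkene and C2 bears the cyano group.

Which bonds must change? C1-C5 forms. C5-C2 becomes a single bond, and in the product the unpaired electron stands on C2, next to the cyano group. The drawing shows no bond that breaks.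

In kind, the step is an attack of a carbon radical on an alkene bearing an acceptor group.

None of this says what has to be known next. How far apart do C1 and C5 stand at the transition state, and how much has C5-C2 stretched there? The optimised transition state has C1-C5 at 2.32 Å at the saddle and C5-C2 at 1.35 Å at the saddle. Beside these the calculation sets C5-C2 at 1.33 Å at the reactant end, C5-C2 at 1.49 Å at the path's product end and C1-C5 at 1.53 Å at the path's product end.

Lengths give no energy, though. How high is the climb, and where does the step finish?

The source of both energies and geometries is a neural network potential named OrbMol v2. Here, values are gas-phase electronic energy, counted from the two partners' complex.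

This step carries a barrier that comes to 5.7 kcal/mol. Next comes a reaction energy of -31.6 kcal/mol from one end of the path to the other. The start is one located arrangement of the partners, in one conformer, which need not be the lowest. The potential mimics ωB97M-V in def2-TZVPD.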